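`CC[CH:5]=[N+:8]=[N-:3].C[C:9](C(=O)C(F)(F)F)=[CH2:6]`

Two new bonds have to be made, C5-C9 and N3-C6, and the drawing shows which atoms they join: `CC[CH:5]=[N+:8]=[N-:3].C[C:9](C(=O)C(F)(F)F)=[CH2:6]>>CC[C@@H:5]1[N:8]=[N:3][CH2:6][C@@:9]1(C)C(=O)C(F)(F)F`. As drawn, from left to right, this step is a 1,3-dipolar cycloaddition of a diazo compound to an alkene.

On the left stand two molecules. In the first, C5 carries an ethyl group and a hydrogen and is double-bonded to N8, the middle nitrogen of the chain. N8 bears the formal plus charge and the terminal N3 the formal minus charge. In the second, C9 carries a methyl group and a carbonyl group, whose carbon in turn bears a trifluoromethyl group, and C6 is the methylene end of the double bond.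

C5 joins C9 and N3 joins C6, so a ring closes. The drawn product holds a five-membered ring. Going round it one meets C5, N8, N3, C6 and C9. In that drawing C5-N8 drops to a single bond and C9-C6 drops to a single bond. C5 keeps its ethyl group and its hydrogen, and C9 keeps its methyl group and its carbonyl group, so C9 ends up with four carbon neighbours.

Two conventions come ahead of any number. Throughout, the level here is B3LYP-D3(BJ)/def2-SVP in the gas phase and the kind of energy electronic energy, save where another is named; a barrier is measured from the complex of the two partners. Likewise, the bond orders are of Wiberg's kind, in the IAO basis and the charges are IAO charges.

How far apart do C5 and C9 stand on the climb, and N3 and C6? Once 26% of the stretch of the path in which the bonds change lies behind, the electronic energy at B3LYP-D3(BJ)/def2-SVP in the gas phase has come to 10.8 kcal/mol above the complex of the two partners; C5-C9 measures 2.55 Å (bond order 0.12), N3-C6 measures 2.26 Å (0.22).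

Where does the transition state lie? 45% of the stretch of the path in which the bonds change lies before the transition state. Along the path the bonds change in one stage.

How high does the transition state stand? The calculation places it at a 13.8 kcal/mol barrier at B3LYP-D3(BJ)/def2-SVP in the gas phase, in electronic energy, above the complex of the two partners, with a 14.9 kcal/mol barrier at ωB97M-V/def2-TZVP//B3LYP-D3(BJ)/def2-SVP in the gas phase, in electronic energy, above the complex of the two partners beside it. At this saddle point the reacting atoms form a ring of five atoms, and the arrangement is s-trans: the non-reacting carbonyl group on C9 has its oxygen on the side of its bond to C9 away from the double bond C9-C6.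

Is this transition state early or late? Early or late is judged here by the bond orders: on average the two forming bonds have come 36% of their way at the transition state (early under 40%, late over 60%), which makes it early; the place on the way, in per cent of the stretch, is a second measure.

Beyond the transition state, what do C5-C9 and N3-C6 measure? Once 77% of the stretch of the path in which the bonds change lies behind, the electronic energy at B3LYP-D3(BJ)/def2-SVP in the gas phase has come to 1.2 kcal/mol above the complex of the two partners; C5-C9 measures 2.03 Å (bond order 0.63), N3-C6 measures 1.67 Å (0.84).

From the point at 77% of that stretch the energy has 23.3 kcal/mol yet to fall to the minimum at the product end of the path. The step carries a reaction energy of -22.1 kcal/mol at B3LYP-D3(BJ)/def2-SVP in the gas phase, in electronic energy, between the minima at the two ends of the path. With the geometries unchanged, a better level, ωB97M-V/def2-TZVP, gives this step a reaction energy of -30.9 kcal/mol.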